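What sits on the reacting atoms? In `FC(F)[C:4](C(F)(F)F)=[O:2]`, the carbonyl carbon C4 bears a difluoromethyl group and a trifluoromethyl group, and the oxygen O2 is bonded to C4 alone. In `[CH:7]#[N+:9][O-:1]`, the carbon C7 bears one hydrogen, and N9 stands between C7 and O1, with a formal positive charge on N9 and a formal negative charge on O1. The product side of the step is `FC(F)[C@:4]1(C(F)(F)F)[O:1][N:9]=[CH:7][O:2]1`.

The step drawn here, read from left to right, is a 1,3-dipolar cycloaddition of a nitrile oxide to a carbonyl group.

Which bonds are new on the product side? Two bonds form: C7-O2 joins the carbon of one molecule to the carbonyl oxygen of the other, and O1-C4 joins the oxygen of that same molecule to the carbonyl carbon.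

Which bonds are gone? No pair of bonded atoms comes apart as drawn. O2-C4 drops to a single bond, and C7-N9, a triple bond on the left, stands as a double bond on the right.

What does the product look like at these atoms? Its ring holds five atoms, in the sequence C4, O1, N9, C7, O2. The formal charges are gone from N9 and O1. C4 now carries two ring oxygens and the two fluorinated groups, four different substituents, and is drawn as a single stereocentre.

Electronic energies in the gas phase are used throughout; the two levels differ in how the energy is computed, not in the structures: the geometries are those of B3LYP-D3(BJ)/def2-SVP; a reaction energy is the difference between the separate, relaxed molecules of the two sides.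

At B3LYP-D3(BJ)/def2-SVP this step's reaction energy is -38.3 kcal/mol; at ωB97M-V/def2-TZVP it is -44.8 kcal/mol; the shift is -6.5 kcal/mol.

Among the 73 steps counted for this class, the shift has a median of -7.9 kcal/mol, eight of ten from -9.0 kcal/mol to -6.8 kcal/mol; this step, one of those counted, lies over that span.

Given a further step of the class, the estimate of the reaction energy at ωB97M-V/def2-TZVP is the value at B3LYP-D3(BJ)/def2-SVP less 7.9 kcal/mol; 1.1 kcal/mol is the margin, as far as that span reaches from the median; that margin is on the change of level alone.

Applied to this step, the rule turns -38.3 kcal/mol into -46.2 kcal/mol (less 7.9 kcal/mol), against -44.8 kcal/mol at ωB97M-V/def2-TZVP, a gap of 1.4 kcal/mol, outside the margin.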